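The starting material is `CCOC(N)C(N)=O`, an ethyl ether whose oxygen is tied to a carbon that carries an amino group and a primary amide. With the reacting atoms marked it reads `C[CH2:1]OC(N)[C:3](N)=[O:5]`. C1 is the methylene carbon of the ethyl group: it holds a methyl group, the ether oxygen and the hydrogen H1. C3 is the amide carbon, bonded to its own amino group, to the carbonyl oxygen O5 and to the amino-bearing carbon next door. The product is `CC1OC(N)C1(N)O`, a four-membered cyclic ether with a hydroxyl group and an amino group on the same ring carbon.

Reading the two drawings side by side gives the list of changes. C1-H1 breaks. O5-H1 forms, which turns the carbonyl oxygen into a hydroxyl oxygen. C1-C3 forms and closes the ring through the ether oxygen and the carbon between. C3-O5 drops to a single bond. The reacting atoms C1, H1, O5 and C3 make up a ring of four atoms at the transition state.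

That leaves the questions a chemist wants settled. How high is the climb? Where along the path does the top lie? Does the hydrogen leave carbon and arrive at oxygen in one motion? And where does the carbon-carbon distance stand while that goes on?

Two conventions come in here. For all energies, barriers are counted from the minimum at the reactant end of the path; unless something else is named they are given in electronic energy, in the gas phase, at B3LYP-D3(BJ)/def2-SVP. For the bonding, charges are IAO charges and bond orders are Wiberg bond orders in the IAO basis.

Start at the reactant end and look at where H1 stands between its carbon and the carbonyl oxygen, and at the gap between the two carbons. 1% into the stretch of the path in which the bonds change, the electronic energy at B3LYP-D3(BJ)/def2-SVP in the gas phase stands at 25.4 kcal/mol above the minimum at the reactant end of the path; C1-C3 is 2.52 Å long (bond order 0.00), O5-H1 is 1.62 Å long (0.07), C1-H1 is 1.13 Å long (0.85).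

The next thing to ask is how the two bonds to H1 relate to each other. In the calculation, along the path C1-H1 and O5-H1 change together.

Now the position of the top. As computed, the transition state lies at 17% of the stretch of the path in which the bonds change. The height there comes out as a barrier of 76.3 kcal/mol in electronic energy above the minimum at the reactant end of the path at B3LYP-D3(BJ)/def2-SVP in the gas phase. A single-point check on the same geometry returns a barrier of 77.7 kcal/mol in electronic energy above the minimum at the reactant end of the path at ωB97M-V/def2-TZVP//B3LYP-D3(BJ)/def2-SVP in the gas phase.

How do the bonds compare at that summit? The optimised saddle point says that at the transition state, O5-H1 is further along than C1-C3.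

What remains to look at lies on the product side of the top: the separation of the two carbons that must close the ring, and the state of the hydroxyl group there. 74% into the stretch of the path in which the bonds change, the electronic energy at B3LYP-D3(BJ)/def2-SVP in the gas phase stands at 59.3 kcal/mol above the minimum at the reactant end of the path; C1-C3 is 2.04 Å long (bond order 0.66), O5-H1 is 0.96 Å long (0.85), C1-H1 is 2.39 Å long (0.00).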